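Start with what sits at the reacting atoms, as drawn: `C/[N:6]=[C:5](\c1ccccc1Cl)[O:4][C:3](C)=O>>C[N:6]([C:5](c1ccccc1Cl)=[O:4])[C:3](C)=O`. As drawn, from left to right, this step is a Mumm rearrangement. On the left, N6 carries a methyl group and is joined by a double bond to C5. C5 carries a chlorophenyl group, with the chlorine on the ring carbon next to the one attached to C5, and its third partner is O4. O4 links C5 to C3, the carbonyl carbon of an acetyl group, and C3 carries a methyl group and its own carbonyl oxygen. The drawing fixes the geometry of the double bond between C5 and N6: the methyl group on N6 stands on the same side as the chlorophenyl group, and O4 stands on the other side. The acetyl group therefore starts out on oxygen, and O4 and N6 are both bonded to C5, so the acetyl carbon passes between two atoms that share a neighbour. In this step the acetyl group leaves O4 and lands on N6. The new bond N6-C3 forms, and O4-C3 breaks. C5-O4 rises to a double bond, and C5-N6 drops to a single bond. The chlorophenyl group, both methyl groups and the carbonyl oxygen on C3 each stay on the atom that carried them. New in the product is a nitrogen with three carbons on it: N6 now bears the methyl group, C5 and C3, and C5 is now a carbonyl carbon, which makes the product an imide. On geometries from B3LYP-D3(BJ)/def2-SVP throughout: electronic energies in the gas phase, with barriers from the reactant at its lowest located minimum. At B3LYP-D3(BJ)/def2-SVP this step's barrier is 18.1 kcal/mol, at B3LYP-D3(BJ)/def2-TZVP 18.2 kcal/mol: a move by +0.1 kcal/mol. Over 96 steps of the class, computed alike, that change has a median of -0.1 kcal/mol; its middle eight tenths run from -0.6 kcal/mol to +0.5 kcal/mol: this step lies inside that span. A small median move, -0.1 kcal/mol: what counts on a next step of this class computed alike is the allowance, 0.6 kcal/mol around the barrier at B3LYP-D3(BJ)/def2-SVP with the median added: it held in eight of ten or more of these steps. For this step the sum is 18.0 kcal/mol and the barrier at B3LYP-D3(BJ)/def2-TZVP 18.2 kcal/mol: 0.2 kcal/mol apart, within the allowance; without the median added the miss is 0.1 kcal/mol; this step is itself among the 96 steps counted.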